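Start with the groups on the reacting atoms, and read them off the reaction as drawn: `C[C:9](=[CH2:6])/[CH:5]=[CH:3]/Cl.N#C[C:7]#[CH:4]>>C[C:9]1=[CH:5][C@H:3](Cl)[C:7](C#N)=[CH:4][CH2:6]1`. As drawn, from left to right, this step is a Diels-Alder reaction with an alkyne as the dienophile. What sits at the four carbons of the diene? C3, at one terminus, bears a chlorine and a hydrogen. C6, at the other terminus, is a methylene end with two hydrogens. C9, next to C6, bears a methyl group, and C5, between C9 and C3, bears one hydrogen. And the alkyne? You have two carbons joined by a triple bond: C7 bears a cyano group and C4 bears a hydrogen.

Each partner has two different ends. Which end meets which? The labels tell you: C6 bonds to C4, and C3 bonds to C7. The carbon with the chlorine thus meets the carbon with the cyano group, and the methylene end meets the alkyne carbon with the hydrogen.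

Now the bonds. Two bonds form, C6-C4 and C3-C7. In the diene, C6-C9 drops to a single bond, C5-C3 drops to a single bond, and C9-C5 rises to a double bond. In the alkyne, the triple bond C4-C7 drops to a double bond. At the saddle point the reacting atoms form a ring of six atoms.

What do you have in the product? A new six-membered ring with two double bonds. C3 is now a stereocentre bearing the chlorine, and C6 is a ring methylene between C9 and C4.

Geometries from B3LYP-D3(BJ)/def2-SVP; on them electronic energies in the gas phase, barriers from the separated molecules. +3.0 kcal/mol: by so much this step's barrier moves from B3LYP-D3(BJ)/def2-SVP, 12.4 kcal/mol, to B3LYP-D3(BJ)/def2-TZVP, 15.4 kcal/mol. Of its class 78 steps are computed alike: for them that move has a median of +2.5 kcal/mol, and eight of ten lie between +1.6 kcal/mol and +3.1 kcal/mol: this step lies inside that span. What to allow for on a next step of this class computed alike: 0.9 kcal/mol around the barrier at B3LYP-D3(BJ)/def2-SVP with the class's median added, as in eight of ten or more of these steps. For this step the sum is 14.9 kcal/mol and the barrier at B3LYP-D3(BJ)/def2-TZVP 15.4 kcal/mol: 0.5 kcal/mol apart, within the allowance; with nothing added the two barriers lie 3.0 kcal/mol apart; this step is itself among the 78 steps counted.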